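`C/[N+:5]([CH2-:1])=[CH:2]/C#N.C[CH:8]=[CH2:9]`

What can be read off the drawings before any number is asked for? The dipole `[CH2-:1]/[N+:5](C)=[CH:2]\C#N` is the same in all four members. Its nitrogen N5 carries a methyl group and the formal positive charge. On one side of N5 sits C1, a methylene end with the formal negative charge and nothing but hydrogens on it. On the other side sits C2, which bears the cyano group. The partner is in each case an alkene with one group on it: C9 is the unsubstituted end, C8 carries the group that varies. For the methyl member the whole change is `C/[N+:5]([CH2-:1])=[CH:2]/C#N.C[CH:8]=[CH2:9]>>C[N:5]1[CH2:1][C@H:8](C)[CH2:9][C@@H:2]1C#N`.

Which bonds must change? C2-C9 forms and C1-C8 forms, and the product is a five-membered ring made of one nitrogen and four carbons. The drawn double bonds C9-C8 and C2-N5 each drop to a single bond. The cyano group ends up on the ring carbon next to nitrogen, and the varied group ends up on C8, one atom removed from nitrogen on the other side.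

What differs from member to member? Only the group on C8, which is one partner of the new bond C1-C8. Two members have an alkyl group there: propene, `[CH2:9]=[CH:8]C`, and its tert-butyl relative, `[CH2:9]=[CH:8]C(C)(C)C`. In the trifluoromethyl member, `[CH2:9]=[CH:8]C(F)(F)F`, C8 is again bonded to a saturated carbon, this time one with three fluorines. In the nitro member, `[CH2:9]=[CH:8][N+](=O)[O-]`, C8 is bonded directly to a nitrogen with a formal positive charge and two oxygens.

What would one expect from that alone? The forecaster reasoned that the dipole would act as the electron-rich partner in spite of its cyano group. It reasoned that the barrier should depend on how low the empty orbital of the alkene lies and on how much room the group on C8 leaves for C1. The nitro group was expected to pull that orbital down the most, and the nitro member should then have the lowest barrier. The forecaster thought that the trifluoromethyl group would withdraw only through the bonds, so this member should come second. The methyl group was expected to be a weak donor that costs little room, which should place it third. The forecaster judged that the tert-butyl group would be electronically like methyl but would get in the way of C1, so it should have the highest barrier.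

Before an energy can be weighed, its convention has to be known: barriers are counted from the separated molecules; unless something else is named they are given in electronic energy, in the gas phase, at ωB97M-V/def2-TZVP//B3LYP-D3(BJ)/def2-SVP. Each member's transition state is the exo one; the endo paths are not compared here. On the order of the four, the blind forecast that the barriers would rise in the order the nitro member, the trifluoromethyl member, the methyl member and the tert-butyl member holds as far as the calculation tells them apart: in rising order of the barrier in electronic energy above the separated molecules at ωB97M-V/def2-TZVP//B3LYP-D3(BJ)/def2-SVP in the gas phase: the nitro member, -2.3 kcal/mol; the trifluoromethyl member, -0.4 kcal/mol; the methyl member, 3.5 kcal/mol, and the tert-butyl member, 4.4 kcal/mol, about the same. How wide is the spread? The calculation gives a range of 6.7 kcal/mol between the lowest and the highest value of the barrier in electronic energy above the separated molecules at ωB97M-V/def2-TZVP//B3LYP-D3(BJ)/def2-SVP in the gas phase in the series.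

What has to be known next is where on the path these saddle points lie, and for that the measure must be named: the bond orders are of Wiberg's kind, in the IAO basis and the charges are IAO charges, at B3LYP-D3(BJ)/def2-SVP. By that measure, the transition state is early in all four members.

Now the two new bonds, one at a time. For the bond at the unsubstituted end of the alkene, the optimised structures stand in rising order of the length of C2-C9 at the transition state: the nitro member, 2.39 Å; the trifluoromethyl member, 2.46 Å, and the methyl member, 2.48 Å, and the tert-butyl member, 2.48 Å, about the same. The bond at the carbon with the varied group needs each member's own value. The two alkyl members show a C1-C8 distance of 2.31 Å at the transition state of the methyl member and a C1-C8 distance of 2.34 Å at the transition state of the tert-butyl member. The other two show a C1-C8 distance of 2.42 Å at the transition state of the trifluoromethyl member and a C1-C8 distance of 2.52 Å at the transition state of the nitro member. Within one saddle point the two lengths can also be set against each other: C2-C9 at the transition state of the methyl member, 2.48 Å, is longer than C1-C8, 2.31 Å, whereas C2-C9 at the transition state of the nitro member, 2.39 Å, is shorter than C1-C8, 2.52 Å. For the member between them, at the transition state of the trifluoromethyl member, C1-C8 and C2-C9 are about equally far along.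

Does the C1-C8 distance at the transition state go along with the barrier?

Among the four members, in every pair that differs in both, the lower barrier in electronic energy above the separated molecules at ωB97M-V/def2-TZVP//B3LYP-D3(BJ)/def2-SVP in the gas phase goes with the longer C1-C8 distance at the transition state.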